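Look at the aldehyde `CC(C)(C[CH:7](C)N)[CH:3]=[O:6]` and at what it turns into, `CC1(C)C[C:7](C)(N)[CH:3]1[OH:6]`. On seeing these two structures the forecaster thought of a four-centre group transfer. Let me take you through that reasoning, and then through what the calculation has to say.

What can you read off the drawings yourself? C7 carries H7, a methyl group and an amino group. C3 is the aldehyde carbon, doubly bonded to O6. In the product the former H7 sits on O6, C7 is joined to C3, and a four-membered carbon ring has closed. The bond C7-H7 breaks. The bonds C7-C3 and O6-H7 are new bonds. C3-O6 drops to a single bond.

Now the barrier. The forecaster pictured C7, H7, O6 and C3 as a tight quadrilateral. It reasoned that the moving hydrogen would overlap poorly with both of its partners at once, and that the carbon-carbon bond would have to be made while a small ring is being built. A costly step was therefore expected. What would the amino group do? The forecaster argued that the nitrogen lone pair would stabilise an electron deficiency developing at C7 as the hydrogen leaves, and that this should bring the barrier down without removing the geometric penalty of the quadrilateral. The forecaster thought that the two methyl groups on the carbon between the reacting ends would help somewhat by bringing those ends near each other.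

And where along the way would the saddle point lie? The forecaster judged that the exchange of bonds should be favourable by itself, but that the cost of the small ring would cancel it by and large. It reasoned that the step should then be about thermoneutral, so the transition state was expected to sit midway. The hydrogen should, to the forecaster, be shared about evenly between C7 and O6, with the old bond stretched and the new one still long.

So much for reasoning from the drawings alone. Turn now to the geometry of the optimised saddle point, where the reacting atoms form a ring of four. How long is the bond that H7 is leaving? It starts from a C7-H7 distance of 1.11 Å at the reactant end of the path, and the saddle point has a C7-H7 distance of 1.53 Å at the transition state. The forecast of 1.35 Å for C7-H7 came out 0.18 Å too short. And the bond that H7 is making? The optimised structure has an O6-H7 distance of 1.32 Å, on its way to an O6-H7 distance of 0.97 Å at the product end of the path. For this length, the blind forecast of 1.30 Å for O6-H7 at the transition state came out 0.02 Å too short, which counts as a hit. The ring-closing contact shows a C7-C3 distance of 1.97 Å, against a C7-C3 distance of 1.57 Å at the product end of the path.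

Lengths are one measure; how far has each bond come in bond order? A word on definitions: the charges are IAO charges and the bond orders are of Wiberg's kind, in the IAO basis, at B3LYP-D3(BJ)/def2-SVP. By that measure C7-H7 stands at 80% of its change in bond order at the transition state, while C7-C3 stands at 45% of its change in bond order. For the third bond, O6-H7 stands at 32% of its change in bond order. You can also ask for the mean: on average the three forming and breaking bonds stand at 52% of their change in bond order. The calculation adds a synchronicity of 0.74 at the transition state, and the path has a single stage. As to the place of the saddle point on the path, the blind forecast that the transition state would be central holds: this is a central transition state.

That leaves the energies, and you need the convention for them: energies are given in electronic energy at M06-2X/def2-TZVP//B3LYP-D3(BJ)/def2-SVP in the gas phase, unless something else is named, and a barrier is counted from the minimum at the reactant end of the path. What separates the two ends of the path? The calculation finds a reaction energy of 8.0 kcal/mol in electronic energy between the minima at the two ends of the path at M06-2X/def2-TZVP//B3LYP-D3(BJ)/def2-SVP in the gas phase. At this level, the step is more uphill than the forecaster's guess of about thermoneutral. How high is the climb to the four-membered ring of reacting atoms? It comes out as an 82.7 kcal/mol barrier in electronic energy above the minimum at the reactant end of the path at M06-2X/def2-TZVP//B3LYP-D3(BJ)/def2-SVP in the gas phase. On that height, the blind forecast of 58.0 kcal/mol for the barrier in electronic energy above the minimum at the reactant end of the path at M06-2X/def2-TZVP//B3LYP-D3(BJ)/def2-SVP in the gas phase came out 24.7 kcal/mol too low.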